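`O=[N+]([O-])/[CH:3]=[CH:5]/[CH:4]=[CH2:1].C[C:7](C)=[CH:6]C(=O)C(F)(F)F`

Six atoms make up the ring in which the bonds change: C1, C4, C5, C3, C7 and C6. Drawn out, the step is `O=[N+]([O-])/[CH:3]=[CH:5]/[CH:4]=[CH2:1].C[C:7](C)=[CH:6]C(=O)C(F)(F)F>>C[C:7]1(C)[C@@H:3]([N+](=O)[O-])[CH:5]=[CH:4][CH2:1][C@@H:6]1C(=O)C(F)(F)F`. As drawn, from left to right, this step is a Diels-Alder reaction.

Reading the left side first: the chain runs C3, C5, C4, C1, with the nitro group on C3 and a methylene end at C1. The second molecule carries two methyl groups on C7 and the trifluoroacetyl group on C6. Two bonds form, C1-C6 and C3-C7. C4-C5 rises to a double bond. C1-C4, C5-C3 and C6-C7 each drop to a single bond. The product is a ring of six carbons, with its one double bond at C4-C5. The transition state is exo, with trifluoroacetyl as the reference group, and s-cis at the carbonyl group on C6.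

Questions for this one saddle point: how high is the barrier? Where does it land for each kind of energy? And where does the step lead?

Note to self, the baseline for everything here: the level is ωB97M-V/def2-TZVP//B3LYP-D3(BJ)/def2-SVP in the gas phase, the energies are given in electronic energy and a barrier is counted from the separated molecules, unless something else is named. The calculation gives a barrier that comes to 20.0 kcal/mol in electronic energy above the separated molecules at ωB97M-V/def2-TZVP//B3LYP-D3(BJ)/def2-SVP in the gas phase. That is the bottom rung of my list. Zero-point energy is the vibrational energy that a molecule keeps even in its lowest vibrational state. With that term in, the next rung is a barrier that comes to 22.1 kcal/mol in electronic energy with zero-point energy above the separated molecules at ωB97M-V/def2-TZVP//B3LYP-D3(BJ)/def2-SVP in the gas phase. The enthalpy rung carries a barrier that comes to 21.1 kcal/mol in enthalpy above the separated molecules at ωB97M-V/def2-TZVP//B3LYP-D3(BJ)/def2-SVP in the gas phase. For free energy in the harmonic treatment, I note a barrier that comes to 36.8 kcal/mol in free energy (harmonic, 1 atm) above the separated molecules at ωB97M-V/def2-TZVP//B3LYP-D3(BJ)/def2-SVP in the gas phase. Treating the low modes after Grimme brings a barrier that comes to 37.3 kcal/mol in free energy (low modes after Grimme, 1 atm) above the separated molecules at ωB97M-V/def2-TZVP//B3LYP-D3(BJ)/def2-SVP in the gas phase. On the other standard state, the harmonic treatment has a barrier that comes to 34.9 kcal/mol in free energy (harmonic, 1 M) above the separated molecules at ωB97M-V/def2-TZVP//B3LYP-D3(BJ)/def2-SVP in the gas phase. The Grimme treatment there has a barrier that comes to 35.4 kcal/mol in free energy (low modes after Grimme, 1 M) above the separated molecules at ωB97M-V/def2-TZVP//B3LYP-D3(BJ)/def2-SVP in the gas phase.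

Now the far end of the path. The step has a -28.4 kcal/mol reaction energy in electronic energy between the minima at the two ends of the path at ωB97M-V/def2-TZVP//B3LYP-D3(BJ)/def2-SVP in the gas phase. It also has a -21.6 kcal/mol reaction energy in electronic energy between the minima at the two ends of the path at B3LYP-D3(BJ)/def2-SVP in the gas phase.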